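`Cc1ccc([C:6]2=[CH:2][CH2:7][S:9](=O)(=O)[C@@H:5]2C)cc1`

Notes to self, for when I come back to this sulfur ring. The five-membered ring holds S9 with its two oxo groups. On one side of S9 sits C7, a plain methylene; on the other sits C5, a stereocentre carrying a methyl group. C5 is joined to C6, which bears the para-methylphenyl group, and C6 is double-bonded to C2, which closes the ring through C7.

The step as drawn: `Cc1ccc([C:6]2=[CH:2][CH2:7][S:9](=O)(=O)[C@@H:5]2C)cc1>>Cc1ccc(/[C:6]([CH:2]=[CH2:7])=[CH:5]\C)cc1.O=[S:9]=O`.

The step drawn here, read from left to right, is a cheletropic loss of sulfur dioxide from a 3-sulfolene to a diene.

Reading the two sides, C7-S9 and C5-S9 both break, and S9 leaves with its two oxygens. In the carbon chain left behind, C2-C6 drops to a single bond, while C7-C2 and C6-C5 each rise to a double bond. C7 ends as the methylene end of the diene, and C5 keeps its methyl group.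

How high is the saddle point of this step, and how far does that number differ from level to level? What about the reaction energy?

The saddle point and the minima on both sides were optimised at B3LYP-D3(BJ)/def2-SVP, and every other level here is a single point on those geometries. Energies are given in electronic energy at B3LYP-D3(BJ)/def2-SVP in the gas phase, unless something else is named, and a barrier is counted from the reactant at its lowest located minimum.

Starting from the geometry's own level, the step has a barrier in electronic energy above the reactant at its lowest located minimum at B3LYP-D3(BJ)/def2-SVP in the gas phase that comes to 20.4 kcal/mol. Its two sides are separated by a reaction energy of 11.3 kcal/mol in electronic energy between the separate, relaxed molecules of the two sides at B3LYP-D3(BJ)/def2-SVP in the gas phase.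

On to the next level. What does the barrier come to there? The step now has a barrier in electronic energy above the reactant at its lowest located minimum at M06-2X/6-311+G(d,p)//B3LYP-D3(BJ)/def2-SVP in the gas phase that comes to 27.7 kcal/mol. In electronic energy in the gas phase, the change from B3LYP-D3(BJ)/def2-SVP to M06-2X/6-311+G(d,p)//B3LYP-D3(BJ)/def2-SVP raises the barrier, counted from the reactant at its lowest located minimum, by 7.4 kcal/mol. The two sides now stand at a reaction energy of 15.9 kcal/mol in electronic energy between the separate, relaxed molecules of the two sides at M06-2X/6-311+G(d,p)//B3LYP-D3(BJ)/def2-SVP in the gas phase.

One level remains, again on the structures from the optimisation. What does this one give for the step? The calculation arrives at a barrier in electronic energy above the reactant at its lowest located minimum at ωB97X-D/def2-TZVP//B3LYP-D3(BJ)/def2-SVP in the gas phase that comes to 33.1 kcal/mol. In electronic energy in the gas phase, the change from B3LYP-D3(BJ)/def2-SVP to ωB97X-D/def2-TZVP//B3LYP-D3(BJ)/def2-SVP raises the barrier, counted from the reactant at its lowest located minimum, by 12.7 kcal/mol. For the two sides, the entry to keep is a reaction energy of 18.5 kcal/mol in electronic energy between the separate, relaxed molecules of the two sides at ωB97X-D/def2-TZVP//B3LYP-D3(BJ)/def2-SVP in the gas phase.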